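`COC(=O)[C:4]1=[C:6](c2cccc(OC)c2)[O:5][C:1](=[O:9])[C:3]1=[O:2]`

Let us begin with what sits where. The ester group stands on C4 and the methoxyphenyl ring stands on C6, while C1 and C3 each carry a carbonyl oxygen, O9 and O2. O5 links C1 to C6. The reactant is drawn with a five-membered ring. We write the step on the board as `COC(=O)[C:4]1=[C:6](c2cccc(OC)c2)[O:5][C:1](=[O:9])[C:3]1=[O:2]>>COC(=O)[C:4]([C:6](c1cccc(OC)c1)=[O:5])=[C:3]=[O:2].[C-:1]#[O+:9]`.

As drawn, from left to right, this step is a loss of carbon monoxide from a furan-2,3-dione to an alpha-oxoketene.

Reading across the arrow, O5-C1 and C1-C3 break, and C1 leaves with O9 as carbon monoxide. On the remaining fragment, O5-C6 rises to a double bond, C3-C4 rises to a double bond, and C4-C6 drops to a single bond, while in the carbon monoxide C1-O9 rises to a triple bond.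

What would someone expect with only these drawings in hand? The forecaster pictured C1 leaving in one concerted motion. The forecaster argued that carbon monoxide was a very stable molecule to lose. The forecaster judged the two breaking bonds to be weak ring bonds in an electron-poor dione. The forecaster expected the ester group and the forming aryl ketone to stabilise the transition state through conjugation with the nascent ketene. For the overall energy, the forecaster reasoned that two sigma bonds were traded for new pi bonding in carbon monoxide and the ketene. It thought that ketenes were high in energy, and it concluded that the step should be uphill in electronic energy.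

Now we fix our terms: energies are given in electronic energy at ωB97M-V/def2-TZVP//B3LYP-D3(BJ)/def2-SVP in the gas phase, unless something else is named, and a barrier is counted from the reactant at its lowest located minimum. The calculation places the saddle point at a barrier in electronic energy above the reactant at its lowest located minimum at ωB97M-V/def2-TZVP//B3LYP-D3(BJ)/def2-SVP in the gas phase that comes to 29.4 kcal/mol.

The blind forecast of 32.0 kcal/mol for the barrier in electronic energy above the reactant at its lowest located minimum at ωB97M-V/def2-TZVP//B3LYP-D3(BJ)/def2-SVP in the gas phase was 2.6 kcal/mol too high.

Let us walk through the kinds of energy. Zero-point energy is the vibrational energy that a molecule retains at absolute zero. With that term on the board, we have a barrier in electronic energy with zero-point energy above the reactant at its lowest located minimum at ωB97M-V/def2-TZVP//B3LYP-D3(BJ)/def2-SVP in the gas phase that comes to 26.3 kcal/mol. Enthalpy comes next, with a barrier in enthalpy above the reactant at its lowest located minimum at ωB97M-V/def2-TZVP//B3LYP-D3(BJ)/def2-SVP in the gas phase that comes to 27.0 kcal/mol. Free energy brings us to a barrier in free energy (harmonic, 1 atm) above the reactant at its lowest located minimum at ωB97M-V/def2-TZVP//B3LYP-D3(BJ)/def2-SVP in the gas phase that comes to 25.1 kcal/mol. Its partner at the other standard state is a barrier in free energy (harmonic, 1 M) above the reactant at its lowest located minimum at ωB97M-V/def2-TZVP//B3LYP-D3(BJ)/def2-SVP in the gas phase that comes to 25.1 kcal/mol. The treatment of the low modes gives us a barrier in free energy (low modes after Grimme, 1 atm) above the reactant at its lowest located minimum at ωB97M-V/def2-TZVP//B3LYP-D3(BJ)/def2-SVP in the gas phase that comes to 25.5 kcal/mol. At the other standard state we then write a barrier in free energy (low modes after Grimme, 1 M) above the reactant at its lowest located minimum at ωB97M-V/def2-TZVP//B3LYP-D3(BJ)/def2-SVP in the gas phase that comes to 25.5 kcal/mol.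

Where does the count start? The minimum at the reactant end of the path is a starting point of its own, and from there we read a barrier in electronic energy above the minimum at the reactant end of the path at ωB97M-V/def2-TZVP//B3LYP-D3(BJ)/def2-SVP in the gas phase that comes to 28.3 kcal/mol.

Now to where the step leads. The path ends with a 9.8 kcal/mol reaction energy in electronic energy between the minima at the two ends of the path at ωB97M-V/def2-TZVP//B3LYP-D3(BJ)/def2-SVP in the gas phase. We also note an 18.9 kcal/mol reaction energy in electronic energy between the minima at the two ends of the path at B3LYP-D3(BJ)/def2-SVP in the gas phase. Our last entry is a 13.3 kcal/mol reaction energy in electronic energy between the separate, relaxed molecules of the two sides at ωB97M-V/def2-TZVP//B3LYP-D3(BJ)/def2-SVP in the gas phase.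

The blind forecast of 8.0 kcal/mol for the reaction energy in electronic energy between the separate, relaxed molecules of the two sides at ωB97M-V/def2-TZVP//B3LYP-D3(BJ)/def2-SVP in the gas phase was 5.3 kcal/mol too low.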